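A: Begin with what the forecaster could see: the drawn structures, the list of bonds that change, the level and the medium. It saw no energy, no length and no bond order from the calculation.

B: And the structures are?

A: The reactant is `O/[CH:6]=[C:8](\O)[CH:9](O)[OH:5]`. It falls apart into three fragments, `[O:5]=[CH:9]O`, `O[C:6]#[C:8]O` and `[H][H]`. C6-H6 breaks, O5-H5 breaks and C9-C8 breaks, while H5-H6 forms. The reacting atoms H6, C6, C8, C9, O5 and H5 close a ring of six atoms at the transition state.

B: How did the forecaster get from there to a barrier?

A: The forecaster reasoned that strong bonds to hydrogen and a carbon-carbon bond are traded for products that should lie well above the reactant. It thought the hydroxyl groups on C6 and C8 could give H6 some hydridic character, which would help it pair with the protic H5. The forecaster argued that pulling a hydrogen off a vinylic carbon while a carbon-carbon bond is cut should still be expensive.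

B: And the look of the transition state?

A: The forecaster inferred from the costly products that the transition state should be late. It expected C6-H6 to be clearly stretched and C9-C8 to be opened wide.

B: Then the geometry. What does the vinylic bond to hydrogen do?

A: The optimised structures show a C6-H6 distance of 1.09 Å at the reactant end of the path and a C6-H6 distance of 1.71 Å at the transition state. On that length, the forecast of 1.50 Å for C6-H6 came out 0.21 Å too short.

B: And the carbon-carbon bond?

A: It goes from a C9-C8 distance of 1.52 Å at the reactant end of the path to a C9-C8 distance of 2.05 Å at the transition state. The forecast of 2.05 Å for C9-C8 came out exactly right, which counts as a hit.

B: What about the two hydrogens themselves?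

A: The saddle point has an H5-H6 distance of 0.84 Å and an O5-H5 distance of 1.51 Å.

B: Lengths are one measure. How far have the bonds come electronically?

A: A word on definitions: the charges are IAO charges and the bond orders are of Wiberg's kind, in the IAO basis, at B3LYP-D3(BJ)/def2-SVP. By that measure C6-H6 has made 78% of its change in bond order at the transition state, and O5-H5 has made 77% of its change in bond order. For the carbon-carbon bond, C9-C8 has made 59% of its change in bond order, and for the new bond, H5-H6 has made 69% of its change in bond order.

B: And over all four?

A: In the calculation the four forming and breaking bonds have made 71% of their change in bond order on average. As to where the saddle point lies, the blind forecast that the transition state would be late holds: the transition state is late.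

B: Which motion carries the system over the top?

A: The saddle point has a single imaginary frequency of 978i cm-1. In that mode C6-H6 makes up 44% of the stretching of the four forming and breaking bonds in the imaginary mode, and O5-H5 makes up 36% of the stretching of the four forming and breaking bonds in the imaginary mode.

B: Now the energies. What is the convention?

A: For the energies, what follows is electronic energy at ωB97M-V/def2-TZVP on geometries from B3LYP-D3(BJ)/def2-SVP in the gas phase wherever nothing else is named, with each barrier counted from the minimum at the reactant end of the path. The fragmentation comes with a reaction energy of 61.7 kcal/mol in electronic energy between the minima at the two ends of the path at ωB97M-V/def2-TZVP//B3LYP-D3(BJ)/def2-SVP in the gas phase.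

B: How high is the climb?

A: The calculation finds a barrier of 107.1 kcal/mol in electronic energy above the minimum at the reactant end of the path at ωB97M-V/def2-TZVP//B3LYP-D3(BJ)/def2-SVP in the gas phase. The blind forecast of 68.0 kcal/mol for the barrier in electronic energy above the minimum at the reactant end of the path at ωB97M-V/def2-TZVP//B3LYP-D3(BJ)/def2-SVP in the gas phase came out 39.1 kcal/mol too low.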